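Student: What changes between the two sides of this step, atom by atom?

Tutor: Look at the groups around the ring in the drawing: `C[Si](C)(C)C/C=[C:9]1/[CH2:5][C:7](=O)[O:4]1>>C[Si](C)(C)CC=[C:9]=[CH2:5].O=[C:7]=[O:4]`. The step drawn here, read from left to right, is a loss of carbon dioxide from a 4-alkylidene beta-lactone to an allene. On the left stands one molecule, with a four-membered ring of C9, C5, C7 and O4. C9 carries a double bond out of the ring, and the other carbon of that double bond bears a hydrogen and a trimethylsilylmethyl group. C5 is a methylene group between C9 and C7. C7 is the carbonyl carbon: it bears a doubly bonded oxygen outside the ring and is joined to O4 inside it. O4 links C7 back to C9. On the right stand two molecules. One is the allene, in which C9 is doubly bonded both to C5, now a methylene end, and to the carbon bearing the trimethylsilylmethyl group. The other is carbon dioxide, made up of C7, O4 and the carbonyl oxygen. Two bonds break: C5-C7 and O4-C9. No bond between new partners forms. Instead C5-C9, single in the ring, rises to a double bond, and C7-O4, also single in the ring, rises to a double bond. Reaction energies are differences between the separate, relaxed molecules of the two sides; the energies are electronic, in the gas phase; one set of geometries, optimised at B3LYP-D3(BJ)/def2-SVP, serves both levels. At M06-2X/def2-TZVP this step's reaction energy is 0.9 kcal/mol; at ωB97M-V/def2-TZVP it is 2.5 kcal/mol; the shift is +1.6 kcal/mol. In this class, with 60 steps counted, the same change of level shifts the reaction energy by +1.5 kcal/mol in the median, by +1.3 kcal/mol to +2.1 kcal/mol in eight of ten; among those counted, this step lies inside that span. Given a further step of the class, add 1.5 kcal/mol to its reaction energy at M06-2X/def2-TZVP to estimate the one at ωB97M-V/def2-TZVP, with a margin of 0.6 kcal/mol, that span's farthest reach from its median; the margin tells how well the one level can stand in for the other in this class, not how accurate either is. For this step the rule yields 0.9 kcal/mol plus 1.5 kcal/mol, that is 2.4 kcal/mol, against 2.5 kcal/mol at ωB97M-V/def2-TZVP, a gap of 0.1 kcal/mol, inside the margin.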